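Question: how high is the barrier, and what does the transition state look like, when the four-membered ring of `[H]/N=[C:8]1\[O:4][CH2:2][C@@H:3]1N` falls apart into `C=CN` and `N=C=O`?

The forecaster could see the drawn structures, the list of bonds that change, and the level and medium asked for; it could see no energy, no distance and no bond order. The structures say this much. The reactant is a ring of four atoms, O4, C2, C3 and C8. C8 carries the exocyclic imine nitrogen, C3 carries the amino group, and C2 is a plain methylene carbon. C3-C8 breaks and C2-O4 breaks. The amino-bearing C3 and the methylene C2 leave as one fragment, while C8 and O4 leave with the imine nitrogen as the other. In full the step is `[H]/N=[C:8]1\[O:4][CH2:2][C@@H:3]1N>>N[CH:3]=[CH2:2].N=[C:8]=[O:4]`.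

From these structures the forecaster reasoned toward the two distances by asking where charge could be carried. It reasoned that the amino group on C3 could support positive charge on that carbon through its lone pair. It mistakenly thought that the fragment left when C3-C8 stretches would share negative charge between the oxygen and the imine nitrogen; in fact that cleavage would leave the electron pair on C8, and such sharing comes from breaking C2-O4. Stretching C2-O4 was expected to place positive charge on the unsubstituted methylene carbon, which the forecaster judged much less favourable. It therefore expected C3-C8 to be the clearly longer of the two distances at the saddle point, and it expected the carbon-oxygen bond to be only moderately stretched. For the barrier, the forecaster argued that opening the small ring and releasing two strong double bonds should help. It also argued that breaking two single bonds in one step with only partial support for the charges would remain costly. The amino group and the imine were expected to trim that cost somewhat. On the position, the forecaster reasoned that bond breaking would be advanced while the new double bonds would be only partly made, so it expected a central transition state.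

Now the calculation, beginning with geometry. In the ring, the optimised structure has a C3-C8 distance of 1.53 Å at the reactant end of the path and a C2-O4 distance of 1.46 Å. At the saddle point, where the reacting atoms form a ring of four atoms, the carbon-carbon bond shows a C3-C8 distance of 1.78 Å at the transition state. For this distance, the forecast of 2.20 Å for C3-C8 came out 0.42 Å too long. The carbon-oxygen bond shows a C2-O4 distance of 2.13 Å. The forecast of 1.95 Å for C2-O4 came out 0.18 Å too short.

How far have the bonds come? Here bond orders are Wiberg bond orders in the IAO basis and charges are IAO charges, at B3LYP-D3(BJ)/def2-SVP. By that count, C3-C8 has covered 41% of the way to its product bond order at the transition state, and C2-O4 has covered 72% of the way to its product bond order. Over both, the two breaking bonds have made 57% of their change in bond order on average. As to where the saddle point lies, the blind forecast that the transition state would be central holds: the transition state is central.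

Last comes the energy. By convention, what follows is electronic energy at ωB97M-V/def2-TZVP on geometries from B3LYP-D3(BJ)/def2-SVP in the gas phase wherever nothing else is named, with each barrier counted from the minimum at the reactant end of the path. The climb out of the ring comes out as a barrier of 54.6 kcal/mol in electronic energy above the minimum at the reactant end of the path at ωB97M-V/def2-TZVP//B3LYP-D3(BJ)/def2-SVP in the gas phase. Set against this number, the blind forecast of 38.0 kcal/mol for the barrier in electronic energy above the minimum at the reactant end of the path at ωB97M-V/def2-TZVP//B3LYP-D3(BJ)/def2-SVP in the gas phase came out 16.6 kcal/mol too low.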